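`[CH:2]#[N+:7][NH-:3].Fc1c(F)c(F)c([C:1]#[CH:9])c(F)c1F>>Fc1c(F)c(F)c(-[c:1]2[cH:2][n:7][nH:3][cH:9]2)c(F)c1F`

`[CH:2]#[N+:7][NH-:3].CC(=O)c1ccc([C:1]#[CH:9])cc1>>CC(=O)c1ccc(-[c:1]2[cH:2][n:7][nH:3][cH:9]2)cc1`

The two reactions drawn here belong to one class: read from left to right, each is a 1,3-dipolar cycloaddition of a nitrile imine to an alkyne.

The single change between the two structures is the group on C1, the alkyne carbon that carries no hydrogen. In the pentafluorophenyl member that group is a benzene ring with fluorine on all five positions left open by the link to C1. In the 4-acetylphenyl member it is a benzene ring with an acetyl group on the ring carbon opposite that link and hydrogen on the other four positions. Each group is joined to C1 through a ring carbon, and C1 is itself a reacting atom: the group sits directly on an atom that takes on a new bond.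

The other reactant is identical in both members: a chain of C2, N7 and N3, with C2 carrying hydrogen and triply bonded to N7, N7 drawn with a positive charge, and N3 carrying hydrogen and a negative charge. The alkyne supplies C1 and C9, joined by a triple bond, with hydrogen on C9. Two bonds form in both reactions: C2-C1 and N3-C9. No bond is drawn as breaking; C2-N7 and C1-C9 are triple on the left and ring bonds on the right. Each product is a pyrazole, a ring of five atoms running C1, C2, N7, N3, C9, with hydrogen on C2, N3 and C9 and the pentafluorophenyl or 4-acetylphenyl group on C1.

No structure is optimised anew for either level: the geometries are those of B3LYP-D3(BJ)/def2-SVP; either member's barrier starts from the separated molecules; all barriers here are electronic energies in the gas phase; gaps of 1.0 kcal/mol or less are left uncalled.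

At B3LYP/def2-SVP the calculation gives 10.5 kcal/mol for the pentafluorophenyl member and 11.9 kcal/mol for the 4-acetylphenyl member, a gap of 1.4 kcal/mol with the pentafluorophenyl member as the lower.

At B3LYP-D3(BJ)/def2-SVP, the pentafluorophenyl member has a barrier of 5.2 kcal/mol and the 4-acetylphenyl member one of 6.8 kcal/mol; between the two lies a gap of 1.6 kcal/mol, the pentafluorophenyl member being the lower.

From B3LYP/def2-SVP to B3LYP-D3(BJ)/def2-SVP the pentafluorophenyl member's barrier moves by -5.3 kcal/mol and the 4-acetylphenyl member's by -5.1 kcal/mol; the 4-acetylphenyl member's barrier less the pentafluorophenyl member's makes a gap of +1.4 kcal/mol before the change and of +1.6 kcal/mol after, a move of 0.2 kcal/mol.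

For the 107 pairs counted in this class, which 111 reactions make up, a single barrier moves by a median of 5.4 kcal/mol, the gap of a pair by a median of 0.4 kcal/mol, signs left aside; eight of ten gaps stay within 0.8 kcal/mol; of the 54 pairs whose gap is called at B3LYP/def2-SVP, the order at B3LYP-D3(BJ)/def2-SVP is the same in 41, the reverse in none and too close to call in 13; the class's count takes in this pair too.

As for a further pair of this class, take the gap at B3LYP/def2-SVP as the estimate of the gap at B3LYP-D3(BJ)/def2-SVP, usually to within 0.8 kcal/mol; against a gap's 0.4 kcal/mol, a barrier's own median move is 5.4 kcal/mol: twice as much or more; these numbers leave aside how near either level comes to the truth.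

This pair's gap moves by 0.2 kcal/mol, within the allowance of 0.8 kcal/mol; and the order stands: the lower barrier is the pentafluorophenyl member's at B3LYP/def2-SVP and at B3LYP-D3(BJ)/def2-SVP.

How often such an estimate holds was counted on some computed cases of the class; for further cases it may hold less often.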